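Question: for the fragmentation `[H]/N=[C:7]1\[C:4](=O)N[C:5](=O)[N:2]1C>>C[N:2]=[C:7]=N.O=[c:4]1[nH][c:5]1=O`, what did a forecast made from the structures alone say about the barrier, about the lengths of C5-C4 and C4-C7 at the transition state and about the position of that transition state, and what does the calculation give for each item?

The forecaster could see the drawn structures, the bonds that change, the level and the medium. It could see no energy, no length and no bond order. What the drawing shows is this. The reactant `[H]/N=[C:7]1\[C:4](=O)N[C:5](=O)[N:2]1C` is a ring of five atoms. N2 carries a methyl group and is bonded to both C5 and C7. C7 carries the exocyclic imine nitrogen and is bonded to C4. C4 and C5 are carbonyl carbons, and an N-H group joins them. In the step C4-C7 breaks and N2-C5 breaks, while C5-C4 forms. N2 and C7 leave in `C[N:2]=[C:7]=N`. C4, C5 and the N-H group stay behind in `O=[c:4]1[nH][c:5]1=O`, a ring of three atoms with two carbonyl groups. The reacting atoms N2, C7, C4 and C5 form a ring of four atoms at the transition state.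

The forecaster reasoned that the reactant lies low in energy, since its carbonyl and imine groups are conjugated. It reasoned that two ring bonds must be given up for one new bond. The forecaster judged the small ring that receives this new bond to be an unfavourable arrangement for carbonyl carbons. The products should therefore lie high above the reactant, and the barrier was expected to be very high for the same reasons. From the high-lying products the forecaster inferred that the saddle point would look like the products. C4-C7 should then already be long there, and C5-C4 was expected to stand close to the length of an ordinary single bond between carbons.

Geometry comes first in the answer. The optimised structures have C4-C7 at 1.53 Å at the reactant end of the path and C4-C7 at 2.48 Å at the transition state. On this distance, the forecast of 2.15 Å for C4-C7 is 0.33 Å shorter than the calculated value. The bond that closes the small ring is next: the saddle point has C5-C4 at 1.66 Å, and the path ends with C5-C4 at 1.48 Å at the product end of the path. The blind forecast of 1.85 Å for C5-C4 at the transition state is 0.19 Å longer than the calculated value. The second breaking bond completes the geometry, with N2-C5 at 1.39 Å at the reactant end of the path and N2-C5 at 1.54 Å at the transition state. The saddle point carries a single imaginary frequency of 613i cm-1, and within that mode C4-C7 makes up 46% of the stretching of the three forming and breaking bonds in the imaginary mode.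

How far has each bond come at this point? A convention is needed for that: the charges are IAO charges and the bond orders are of Wiberg's kind, in the IAO basis, at B3LYP-D3(BJ)/def2-SVP. Bond by bond, C4-C7 has made 90% of its change in bond order at the transition state, and C5-C4 has made 70% of its change in bond order. For the remaining bond, N2-C5 has made 32% of its change in bond order. The bond between N2 and C7, which stays in the departing fragment, shows an N2-C7 bond order of 1.53. Over the set, the three forming and breaking bonds have made 64% of their change in bond order on average, and the calculation assigns a synchronicity of 0.75 at the transition state. As to the course of the changes, along the path the bonds change in one stage. Concerning the position of the saddle point, the blind forecast that the transition state would be late holds: the transition state is late.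

The energies close the answer, and they too need a convention: energies are given in electronic energy at ωB97M-V/def2-TZVP//B3LYP-D3(BJ)/def2-SVP in the gas phase, unless something else is named, and a barrier is counted from the minimum at the reactant end of the path. The two ends of the path are separated by a reaction energy of 88.0 kcal/mol in electronic energy between the minima at the two ends of the path at ωB97M-V/def2-TZVP//B3LYP-D3(BJ)/def2-SVP in the gas phase. For the climb itself, two of the three methods come ahead of the reference one. The geometry method yields a barrier of 123.0 kcal/mol in electronic energy above the minimum at the reactant end of the path at B3LYP-D3(BJ)/def2-SVP in the gas phase. A single point on the same structures yields a barrier of 121.9 kcal/mol in electronic energy above the minimum at the reactant end of the path at M06-2X/def2-TZVP//B3LYP-D3(BJ)/def2-SVP in the gas phase. The reference method yields a barrier of 122.9 kcal/mol in electronic energy above the minimum at the reactant end of the path at ωB97M-V/def2-TZVP//B3LYP-D3(BJ)/def2-SVP in the gas phase. Set against this value, the blind forecast of 78.0 kcal/mol for the barrier in electronic energy above the minimum at the reactant end of the path at ωB97M-V/def2-TZVP//B3LYP-D3(BJ)/def2-SVP in the gas phase lies 44.9 kcal/mol under the calculated value.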